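In `Cl[C:3]#[N+:1][N-:2]c1ccccc1.C1C[C:5](=[O:4])C1>>Cl[C:3]1=[N:1][N:2](c2ccccc2)[C:5]2(CCC2)[O:4]1` the bonds to be made are C3-O4 and N2-C5, and the bonds drawn with a change of multiplicity are C3-N1 and O4-C5. As drawn, from left to right, this step is a 1,3-dipolar cycloaddition of a nitrile imine to a carbonyl group. The nitrile imine, `Cl[C:3]#[N+:1][N-:2]c1ccccc1`, is built on an open chain of three heavy atoms, C3, N1 and N2. C3 carries a chlorine atom and is joined to N1 by a triple bond. N1 bears the formal positive charge. N2 bears the formal negative charge and a phenyl group. N1 and N2 are joined by a single bond in the drawing of both sides. The carbonyl compound, `[O:4]=[C:5]1CCC1`, is cyclobutanone, a four-membered carbocycle made of C5 and three methylene carbons. C5 is the carbonyl carbon, doubly bonded to O4, and its two other bonds go to methylene groups of that ring. Two pairs of atoms are joined: C3 with O4, and N2 with C5. C3-N1 drops to a double bond, and O4-C5 drops to a single bond. At the saddle point the reacting atoms form a ring of five atoms. The drawn product, `Cl[C:3]1=[N:1][N:2](c2ccccc2)[C:5]2(CCC2)[O:4]1`, carries no formal charges. New in it is the ring closed through C3, N1, N2, C5 and O4, with C5 as a spiro centre shared with the four-membered carbocycle. C3 now bears the chlorine atom, a double bond to N1 and a single bond to O4. N2 now bears the phenyl group, N1 and C5. C5 now bears O4, N2 and the two methylene groups. Geometries from B3LYP-D3(BJ)/def2-SVP; on them electronic energies in the gas phase, barriers from the separated molecules. This step's barrier reads 8.9 kcal/mol at M06-2X/def2-TZVP and 6.6 kcal/mol at ωB97M-V/def2-TZVP, a move by -2.3 kcal/mol. For that change the class's median is -2.0 kcal/mol over 39 steps computed alike; eight of ten lie between -3.3 kcal/mol and -1.5 kcal/mol; this step lies inside that span. A next step of this class computed alike: its barrier at M06-2X/def2-TZVP plus the class's median, give or take 1.3 kcal/mol, is what to expect at ωB97M-V/def2-TZVP: it held in eight of ten or more of these steps. This step's own sum, 6.9 kcal/mol, misses its barrier at ωB97M-V/def2-TZVP by 0.3 kcal/mol: within the allowance; taken as it is, the barrier at M06-2X/def2-TZVP misses that at ωB97M-V/def2-TZVP by 2.3 kcal/mol; this step is one of the 39 steps counted.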